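The fluoro member is `C[C:4]1=[C:5](F)[CH2:9][C:1](=[O:7])[CH2:2]1>>C[C:4]([C:5](F)=[CH2:9])=[CH2:2].[C-:1]#[O+:7]`, and the 4-pyridyl member is `C[C:4]1=[C:5](c2ccncc2)[CH2:9][C:1](=[O:7])[CH2:2]1>>C[C:4]([C:5](c1ccncc1)=[CH2:9])=[CH2:2].[C-:1]#[O+:7]`. Each of the two reactions drawn here, read from left to right, is a cheletropic loss of carbon monoxide from a cyclic ketone to a diene.

What stays the same in both members is the ring and the set of bond changes drawn on it. Each reactant is a five-membered cyclic ketone with one carbon-carbon double bond in the ring. The carbonyl carbon C1 carries O7 and stands between two methylene carbons, C2 and C9; C2 is bonded to C4, C9 is bonded to C5, and the ring double bond joins C4 and C5. A methyl group sits on C4 in both members. Two bonds break, C9-C1 and C2-C1, and C1 leaves the ring with O7 still attached. C1-O7 rises to a triple bond, C9-C5 rises to a double bond, C4-C2 rises to a double bond, and C5-C4 drops to a single bond. The one group that is changed stands on C5: a fluorine atom in the fluoro member, and in the 4-pyridyl member a pyridine ring bonded through the carbon opposite its nitrogen. C5 is bonded directly to C9, an atom that loses its bond to C1. The products are carbon monoxide and an open-chain diene with C2 and C9 as its methylene ends, the methyl group on C4 and the changed group on C5.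

The kind of energy and the level stay the same throughout: electronic energy, at B3LYP-D3(BJ)/def2-SVP; each structure is the one optimised in the gas phase, with the solvent model added by a single-point calculation; the zero of both barriers is the reactant at its lowest located minimum; at 1.0 kcal/mol or less a gap counts as too close to call. The barriers in the gas phase are 54.4 kcal/mol for the fluoro member and 55.9 kcal/mol for the 4-pyridyl member; the gap is 1.5 kcal/mol, and the lower barrier is the fluoro member's. In a conductor-like polarizable continuum model of acetonitrile the barrier is 56.3 kcal/mol for the fluoro member and 58.5 kcal/mol for the 4-pyridyl member: the fluoro member has the lower barrier, by 2.2 kcal/mol. With the change of medium the fluoro member's barrier moves by +1.9 kcal/mol and the 4-pyridyl member's by +2.6 kcal/mol; the 4-pyridyl member's barrier less the fluoro member's makes a gap of +1.5 kcal/mol before the change and of +2.2 kcal/mol after, a move of 0.7 kcal/mol. With 320 pairs of 264 reactions of this class counted, barriers move by 2.0 kcal/mol in the median, gaps by 0.3 kcal/mol, each taken without its sign; in eight of ten pairs the gap moves by 0.6 kcal/mol at most; counted over the 131 pairs whose gap is called in the gas phase: the same order in the conductor-like model of acetonitrile in 116, the other order in none, too close to call in 15; the count takes in this pair too. As for a further pair of this class, the estimate of the gap in the conductor-like model of acetonitrile is the gap in the gas phase, to within 0.6 kcal/mol in eight cases of ten; a barrier by itself moves by 2.0 kcal/mol in the median, at least twice as far as a gap (0.3 kcal/mol); the 0.6 kcal/mol comes from the spread of the gaps' moves and says nothing of the error of the continuum model. For this pair the gap's move is 0.7 kcal/mol: beyond the 0.6 kcal/mol that covers eight cases of ten; the pair's order holds: the fluoro member has the lower barrier in the gas phase and in the conductor-like model of acetonitrile.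

How often such an estimate holds was counted on some computed cases of the class; for further cases it may hold less often.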